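In `CO/[C:6](=[N:4]\C)[N-:1][N+:2]#[C:7]c1ccoc1`, C6 carries a methoxy group, has a double bond to N4, which bears a methyl group, and has a single bond to N1, the nitrogen with the formal negative charge. N1 is bonded to N2, which has the formal positive charge and a triple bond to C7, and C7 carries a furan ring. The step as drawn is `CO/[C:6](=[N:4]\C)[N-:1][N+:2]#[C:7]c1ccoc1>>CO[c:6]1[n:4](C)[c:7](-c2ccoc2)[n:2][n:1]1`. As drawn, from left to right, this step is a ring closure of an N-imidoyl nitrile imine to a 4H-1,2,4-triazole. The chain C7, N2, N1, C6, N4 counts five atoms, so the new bond C7-N4 closes a five-membered ring. In the same step, C6-N4 drops to a single bond, N2-C7 drops to a double bond and N1-C6 rises to a double bond. How high is the saddle point of this closure, what does the reaction energy come to, and how do these numbers differ from level to level? The saddle point and the minima on both sides were optimised at B3LYP-D3(BJ)/def2-SVP, and every other level here is a single point on those structures. For the energies that follow, the level is B3LYP-D3(BJ)/def2-SVP in the gas phase, the energies are given in electronic energy and a barrier is counted from the minimum at the reactant end of the path, unless something else is named. The closure has a 5.4 kcal/mol barrier above the minimum at the reactant end of the path, in electronic energy at B3LYP-D3(BJ)/def2-SVP in the gas phase. For the whole step, the calculation finds a reaction energy that comes to -53.0 kcal/mol between the minima at the two ends of the path, in electronic energy at B3LYP-D3(BJ)/def2-SVP in the gas phase.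

The first comparison concerns the dispersion term. On the same structures, the closure has a 6.6 kcal/mol barrier above the minimum at the reactant end of the path, in electronic energy at B3LYP/def2-SVP//B3LYP-D3(BJ)/def2-SVP in the gas phase. Beside it stands a reaction energy that comes to -50.4 kcal/mol between the minima at the two ends of the path, in electronic energy at B3LYP/def2-SVP//B3LYP-D3(BJ)/def2-SVP in the gas phase. At B3LYP-D3(BJ)/def2-SVP, in electronic energy, the D3(BJ) dispersion term lowers the barrier, counted from the minimum at the reactant end of the path, by 1.2 kcal/mol.

A level with another name and another basis set comes next. Here the closure has a 6.2 kcal/mol barrier above the minimum at the reactant end of the path, in electronic energy at M06-2X/6-31G(d)//B3LYP-D3(BJ)/def2-SVP in the gas phase. The step itself comes out with a reaction energy that comes to -59.7 kcal/mol between the minima at the two ends of the path, in electronic energy at M06-2X/6-31G(d)//B3LYP-D3(BJ)/def2-SVP in the gas phase. With B3LYP-D3(BJ)/def2-SVP as the reference, M06-2X/6-31G(d)//B3LYP-D3(BJ)/def2-SVP moves the barrier, counted from the minimum at the reactant end of the path, by no more than 0.8 kcal/mol, in electronic energy in the gas phase: the two values count as about the same.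

Two levels remain, and they share one name and differ in basis set. The first of them assigns the closure a 5.4 kcal/mol barrier above the minimum at the reactant end of the path, in electronic energy at ωB97X-D/def2-SVP//B3LYP-D3(BJ)/def2-SVP in the gas phase. Its value for the step is a reaction energy that comes to -60.4 kcal/mol between the minima at the two ends of the path, in electronic energy at ωB97X-D/def2-SVP//B3LYP-D3(BJ)/def2-SVP in the gas phase. From B3LYP-D3(BJ)/def2-SVP to ωB97X-D/def2-SVP//B3LYP-D3(BJ)/def2-SVP the barrier, counted from the minimum at the reactant end of the path, moves by 0.0 kcal/mol: the two values count as about the same; both barriers are in electronic energy in the gas phase. The second assigns the closure a 5.1 kcal/mol barrier above the minimum at the reactant end of the path, in electronic energy at ωB97X-D/def2-TZVP//B3LYP-D3(BJ)/def2-SVP in the gas phase. For the step, it has a reaction energy that comes to -58.6 kcal/mol between the minima at the two ends of the path, in electronic energy at ωB97X-D/def2-TZVP//B3LYP-D3(BJ)/def2-SVP in the gas phase. With B3LYP-D3(BJ)/def2-SVP as the reference, ωB97X-D/def2-TZVP//B3LYP-D3(BJ)/def2-SVP moves the barrier, counted from the minimum at the reactant end of the path, by no more than 0.3 kcal/mol, in electronic energy in the gas phase: the two values count as about the same.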